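`C[C:7]1=[CH:3][CH:2]=[CH:4]C1.C[CH:8]=[O:6]>>C[C@@:7]12C[C@@H:4]([CH:2]=[CH:3]1)[C@@H:8](C)[O:6]2`

`N#C[C:7]1=[CH:3][CH:2]=[CH:4]C1.C[CH:8]=[O:6]>>C[C@H:8]1[C@@H:4]2C[C@@:7](C#N)([CH:3]=[CH:2]2)[O:6]1`

Each of the two reactions drawn here, read from left to right, is a hetero-Diels-Alder reaction of a diene with a heterodienophile.

The single change between the two structures is the group on C7: a methyl group in the methyl member, a cyano group in the cyano member. Each diene is a substituted cyclopentadiene, a five-membered carbon ring with the double bonds C3-C7 and C4-C2 and one methylene carbon linking C4 to C7. The heterodienophile in both members is acetaldehyde, with the double bond C8-O6 and a methyl group on C8. In both reactions two bonds form, C4-C8 and C7-O6, and no pair of bonded atoms comes apart. C3-C7 drops to a single bond, C4-C2 drops to a single bond, C8-O6 drops to a single bond, and C2-C3 rises to a double bond. The varied group stands directly on C7, one terminus of the diene and an atom that gains a bond. Each product is a bridged bicycle: a new six-membered ring of C7, C3, C2, C4, C8 and O6, with the methylene carbon spanning C4 and C7. In it C7 bears O6, C3, the methylene carbon and the methyl or cyano group, and C8 bears O6, C4, a hydrogen and a methyl group.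

The two barriers have the same kind of zero: the separated molecules; gaps of 1.0 kcal/mol or less are left uncalled; all barriers here come from one level, B3LYP-D3(BJ)/def2-SVP, in the gas phase; the geometries come from B3LYP-D3(BJ)/def2-SVP for both kinds of energy, the harmonic frequencies from the same level; to get the zero-point-corrected energy, the harmonic vibrations' zero-point energy is added to the electronic energy.

In electronic energy the calculation gives 15.0 kcal/mol for the methyl member and 22.3 kcal/mol for the cyano member; the methyl member's is the lower by 7.3 kcal/mol.

The barriers in the zero-point-corrected energy are 17.5 kcal/mol for the methyl member and 24.8 kcal/mol for the cyano member, a gap of 7.3 kcal/mol with the methyl member as the lower.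

From electronic energy to the zero-point-corrected energy the methyl member's barrier moves by +2.5 kcal/mol and the cyano member's by +2.5 kcal/mol; the gap, the cyano member's barrier less the methyl member's, stays at +7.3 kcal/mol: unchanged to the tenth.

For the 509 pairs counted in this class, which 516 reactions make up, a gap moves by 0.2 kcal/mol in the median where a barrier moves by 2.1 kcal/mol (sizes alone), and by 0.4 kcal/mol or less in eight pairs of ten; the order that is called in electronic energy, in 357 pairs, stands in the zero-point-corrected energy in 344, is turned round in none and is too close to call in 13; the count takes in this pair too.

Should a further pair of this class come up, the gap in the zero-point-corrected energy is usually found within 0.4 kcal/mol of the gap in electronic energy; a barrier by itself moves by 2.1 kcal/mol in the median, at least twice as far as a gap (0.2 kcal/mol); these numbers are on the change of the kind of energy alone, not on how true the harmonic treatment is.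

The gap of this pair moves by 0.0 kcal/mol, which lies within the 0.4 kcal/mol that covers eight cases of ten; and the order stands: the lower barrier is the methyl member's in electronic energy and in the zero-point-corrected energy.

How often such an estimate holds was counted on some computed cases of the class; for further cases it may hold less often.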